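`c1cc(cc(-c2oc3ccccc3c(=O)c2)c1)[CH2:6][N:4]([C:3](/[CH:5]=C/c1ccccc1)=[O:1])[CH2:2]c1c(cc(Cl)cc1)Cl`

A: The carbonyl carbon C3 holds O1 and the styryl arm through C5. The nitrogen N4 holds benzylic C2, which carries the dichlorophenyl ring, and benzylic C6, which carries the phenyl ring bearing the chromone.

B: Draw it. `c1cc(cc(-c2oc3ccccc3c(=O)c2)c1)[CH2:6][N:4]([C:3](/[CH:5]=C/c1ccccc1)=[O:1])[CH2:2]c1c(cc(Cl)cc1)Cl`

A: The moving part is C3-N4. The motion is a rotation around the carbon-nitrogen bond of a tertiary amide. The calculation follows that turn from one minimum to the other. A neural network potential named OrbMol v2 gave both geometries and energies.

B: The forecaster began from the nitrogen feeding its lone pair into the carbonyl, which gave C3-N4 partial double character and held N4 almost flat. It reasoned that turning the bond would cut that donation, letting the nitrogen pyramidalise and the bond stretch toward an ordinary single bond. It took a plain dialkyl amide in the gas phase as its baseline, then looked for features that would cheapen the turn. The styryl double bond at C5 competed with the nitrogen for the carbonyl, the benzylic arms crowded each other and the vinyl hydrogen in the flat form, and the vinyl group could keep feeding the carbonyl at the saddle. It judged that the rotamers differed only in remote aryl groups, so the end points would lie close, with weak ring stacking perhaps deepening the start. On those grounds it committed to a barrier below the baseline.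

A: The side of O1 is held by C6 in the first minimum and by C2 in the second minimum. The dihedral angle O1-C3-N4-C6 is about -5° in the first minimum, 73° at the saddle and about 165° in the second minimum. The dihedral angle O1-C3-N4-C2 moves from about -170° through -77° at the saddle point to about -5°. At the transition state C6 and C2 straddle the carbonyl plane and lean toward O1.

B: What happens along the bond itself?

A: C3-N4 passes from 1.37 Å through 1.43 Å at the transition state to 1.37 Å. For the axis at the transition state the forecast was 1.45 Å, 0.02 Å too long.

B: What does the nitrogen do?

A: The sum of the three bond angles at N4 is 359° in the first minimum, about 355° at the transition state and 359° in the second minimum.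

B: And the neighbours of C3?

A: In the first minimum C3-O1 is 1.22 Å, at the saddle point 1.21 Å, in the second minimum 1.22 Å. In the first minimum C3-C5 is 1.49 Å, at the saddle point 1.48 Å, in the second minimum 1.49 Å.

B: What does the turn cost?

A: The scale is gas-phase electronic energy, from the starting form. The climb from the first minimum meets a barrier of 19.8 kcal/mol. The path was traced from a single initial conformer. End minus start is 0.9 kcal/mol, too little to call one the lower. On the barrier the forecaster gave 15.0 kcal/mol, which is 4.8 kcal/mol too low.

B: What did the run leave out?

A: Just one of the two ways over the top was calculated.

B: What stands behind those energies?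

A: The potential mimics ωB97M-V/def2-TZVPD.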